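In `c1ccc(C[N:1]=[N+:9]=[N-:4])cc1.FC(F)(F)[C:5]#[CH:3]>>FC(F)(F)[c:5]1[n:1](Cc2ccccc2)[n:9][n:4][cH:3]1`, the bonds that have to be made are N1-C5 and N4-C3. Nothing is drawn as breaking outright: N1, N9 and N4 stay one chain, and C5 stays joined to C3. N1 carries the benzyl group, C5 carries the trifluoromethyl group, and C3 carries a hydrogen. The two new bonds close a five-membered ring of N1, N9, N4, C3 and C5 in the product.

The step drawn here, read from left to right, is a 1,3-dipolar cycloaddition of an azide to an alkyne.

Where was the saddle point found? Its geometry and those of the minima on both sides were optimised at B3LYP-D3(BJ)/def2-SVP in the gas phase, and every other level is a single point on those geometries. That leaves two open questions. How high is the barrier at each level, and how far does the number differ from one level to the next?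

Unless the sentence names something else, read every energy as electronic energy at B3LYP-D3(BJ)/def2-SVP in the gas phase and every barrier as measured from the separated molecules. The optimised saddle point comes with a barrier of 7.8 kcal/mol in electronic energy above the separated molecules at B3LYP-D3(BJ)/def2-SVP in the gas phase. A single point on these structures yields a barrier of 14.2 kcal/mol in electronic energy above the separated molecules at B3LYP/def2-SVP//B3LYP-D3(BJ)/def2-SVP in the gas phase. Another basis set brings a barrier of 13.4 kcal/mol in electronic energy above the separated molecules at B3LYP-D3(BJ)/def2-TZVP//B3LYP-D3(BJ)/def2-SVP in the gas phase. Turning to a second family of levels, the calculation arrives at a barrier of 11.6 kcal/mol in electronic energy above the separated molecules at ωB97X-D/def2-SVP//B3LYP-D3(BJ)/def2-SVP in the gas phase. The next level in that family carries a barrier of 14.3 kcal/mol in electronic energy above the separated molecules at ωB97X-D/6-311+G(d,p)//B3LYP-D3(BJ)/def2-SVP in the gas phase. The final one gives a barrier of 17.0 kcal/mol in electronic energy above the separated molecules at ωB97X-D/def2-TZVP//B3LYP-D3(BJ)/def2-SVP in the gas phase.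

What of the whole step, from the two molecules on the left to the product on the right? The optimised minima come with a -81.0 kcal/mol reaction energy in electronic energy between the separate, relaxed molecules of the two sides at B3LYP-D3(BJ)/def2-SVP in the gas phase. In the same order of levels, the next two give a -74.5 kcal/mol reaction energy in electronic energy between the separate, relaxed molecules of the two sides at B3LYP/def2-SVP//B3LYP-D3(BJ)/def2-SVP in the gas phase and a -71.1 kcal/mol reaction energy in electronic energy between the separate, relaxed molecules of the two sides at B3LYP-D3(BJ)/def2-TZVP//B3LYP-D3(BJ)/def2-SVP in the gas phase. The two after them give a -87.8 kcal/mol reaction energy in electronic energy between the separate, relaxed molecules of the two sides at ωB97X-D/def2-SVP//B3LYP-D3(BJ)/def2-SVP in the gas phase and a -80.7 kcal/mol reaction energy in electronic energy between the separate, relaxed molecules of the two sides at ωB97X-D/6-311+G(d,p)//B3LYP-D3(BJ)/def2-SVP in the gas phase. The final level gives a -78.5 kcal/mol reaction energy in electronic energy between the separate, relaxed molecules of the two sides at ωB97X-D/def2-TZVP//B3LYP-D3(BJ)/def2-SVP in the gas phase.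

What does the dispersion term do at the geometry's own level? At B3LYP-D3(BJ)/def2-SVP, in electronic energy, the D3(BJ) dispersion term lowers the barrier, counted from the separated molecules, by 6.4 kcal/mol.

How far, then, does each single point stand from the geometry's own level? Taking the levels in the order used so far, from B3LYP-D3(BJ)/def2-SVP to B3LYP-D3(BJ)/def2-TZVP//B3LYP-D3(BJ)/def2-SVP the barrier, counted from the separated molecules, rises by 5.6 kcal/mol; both barriers are in electronic energy in the gas phase. Next, from B3LYP-D3(BJ)/def2-SVP to ωB97X-D/def2-SVP//B3LYP-D3(BJ)/def2-SVP the barrier, counted from the separated molecules, rises by 3.8 kcal/mol; both barriers are in electronic energy in the gas phase. With the following level, from B3LYP-D3(BJ)/def2-SVP to ωB97X-D/6-311+G(d,p)//B3LYP-D3(BJ)/def2-SVP the barrier, counted from the separated molecules, rises by 6.5 kcal/mol; both barriers are in electronic energy in the gas phase. And for the final one, from B3LYP-D3(BJ)/def2-SVP to ωB97X-D/def2-TZVP//B3LYP-D3(BJ)/def2-SVP the barrier, counted from the separated molecules, rises by 9.2 kcal/mol; both barriers are in electronic energy in the gas phase.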